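`N#C/[CH:9]=[CH:1]\[CH:5]=[CH2:7].O=C[CH:6]=[CH2:2]`

Before any energy, what do the drawings actually show? In all four members the aldehyde partner `[CH2:2]=[CH:6]C=O` carries its aldehyde group on C6, and the diene carries one substituent on its terminal carbon C9. The varied group therefore sits directly on a reacting atom, and the aldehyde group sits on the atom that C9 must reach. The other two reacting ends, C7 and C2, are bare methylene ends. In every member C7-C2 forms and C9-C6 forms, and the reacting atoms make a ring of six atoms. C5-C1 gains double-bond character, while C7-C5, C1-C9 and C2-C6 each drop to a single bond.

What differs, then? Only the group on C9. In the cyano member, `[CH2:7]=[CH:5]/[CH:1]=[CH:9]\C#N`, a carbon atom is attached to C9. In the methoxy member, `[CH2:7]=[CH:5]/[CH:1]=[CH:9]\OC`, and the acetoxy member, `[CH2:7]=[CH:5]/[CH:1]=[CH:9]\OC(C)=O`, that atom is oxygen, and these two form a pair: one oxygen bears a methyl group, the other an acetyl group. In the chloro member, `[CH2:7]=[CH:5]/[CH:1]=[CH:9]\Cl`, a chlorine atom stands on C9.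

What would the structures alone lead one to think? The forecaster reasoned that the electron-poor aldehyde partner would draw on the electrons of the diene, and that a group feeding the diene should lower the barrier. The methoxy group should give the lowest barrier because it would be the strongest donor. The acetoxy group should come second because its oxygen would share a lone pair with the ester carbonyl. The forecaster judged that the chloro group would be roughly neutral and would come third. The cyano group should pull density out of the diene and should give the highest barrier.

How high are the barriers, then? Barriers are counted from the separated molecules; unless something else is named they are given in electronic energy, in the gas phase, at ωB97M-V/def2-TZVP//B3LYP-D3(BJ)/def2-SVP. The blind forecast that the barriers would rise in the order the methoxy member, the acetoxy member, the chloro member and the cyano member does not hold: in rising order of the barrier in electronic energy above the separated molecules at ωB97M-V/def2-TZVP//B3LYP-D3(BJ)/def2-SVP in the gas phase: the methoxy member, 18.2 kcal/mol, and the cyano member, 18.6 kcal/mol, and the acetoxy member, 19.2 kcal/mol, about the same; the chloro member, 22.3 kcal/mol. The four members span a range of 4.1 kcal/mol between the lowest and the highest value of the barrier in electronic energy above the separated molecules at ωB97M-V/def2-TZVP//B3LYP-D3(BJ)/def2-SVP in the gas phase in the series.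

A barrier alone tells nothing of its company. What else changes from member to member? One candidate is the reaction energy. In rising order of the reaction energy in electronic energy between the separate, relaxed molecules of the two sides at ωB97M-V/def2-TZVP//B3LYP-D3(BJ)/def2-SVP in the gas phase: the acetoxy member, -45.5 kcal/mol, and the chloro member, -45.5 kcal/mol, about the same; the cyano member, -42.3 kcal/mol, and the methoxy member, -42.2 kcal/mol, about the same.

A second candidate is the geometry of the saddle point: how long are the two forming bonds? Take the bond between the two methylene ends. In rising order of the length of C7-C2 at the transition state: the methoxy member, 1.96 Å, and the cyano member, 1.98 Å, about the same; the acetoxy member, 2.03 Å, and the chloro member, 2.03 Å, about the same. Then comes the bond at the end that carries the group. In rising order of the length of C9-C6 at the transition state: the acetoxy member, 2.53 Å, and the chloro member, 2.55 Å, about the same; the cyano member, 2.71 Å; the methoxy member, 2.75 Å.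

Can a distance be trusted alone? Bond orders give a second check on the same two bonds. Bond orders are Wiberg bond orders in the IAO basis, at B3LYP-D3(BJ)/def2-SVP. The transition state is early in all four members. What has to be known now is how much of its change each forming bond has made, group by group. C7-C2 has made 50% of its change in bond order at the transition state of the cyano member, and C9-C6 has made 18% of its change in bond order. Of the oxygen pair, the methoxy group comes up now: C7-C2 has made 52% of its change in bond order at the transition state of the methoxy member, and C9-C6 has made 16% of its change in bond order. With the ester group on C9, C7-C2 has made 49% of its change in bond order at the transition state of the acetoxy member, and C9-C6 has made 22% of its change in bond order. The chlorine atom completes the count: C7-C2 has made 49% of its change in bond order at the transition state of the chloro member, and C9-C6 has made 23% of its change in bond order.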